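Question: for the cycloaddition `N#CC[N:5]=[N+:8]=[N-:1].COC(=O)[C:3]#[C:7]C(F)(F)F>>COC(=O)[c:3]1[n:5](CC#N)[n:8][n:1][c:7]1C(F)(F)F`, how high is the barrier, how long are the two forming bonds at the transition state, and where on the path does that transition state lie?

The forecaster pictured a cycloaddition in which the three nitrogen atoms of the azide span the two alkyne carbons. It reasoned that the cost of the step would come from bending both molecules toward the shape of the ring. The forecaster thought that the ester group on C3 and the trifluoromethyl group on C7 should bring down the empty orbital of the alkyne. It reasoned that the azide would then react through its filled orbital. The forecaster mistook the terminal nitrogen N1 for the more nucleophilic end, which in an azide is the substituted nitrogen, here N5, and it judged C7 to be the more electrophilic alkyne carbon. It therefore expected N1-C7 to be the shorter of the two contacts and N5-C3 the longer one. The cyanomethyl group on N5 was expected to take some nucleophilic character from the azide, and the forecaster thought that this should add somewhat to the barrier. It also expected the cyanomethyl arm and the ester group to get in each other's way at the N5-C3 end. The forecaster concluded that the two groups on the alkyne should still keep the barrier in the middle range. It expected both contacts to remain long against ring bonds, and it expected an alkyne and an azide only partly bent. The forecaster concluded that the transition state would come early.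

Now the calculation, beginning with names: partner A is `N#CC[N:5]=[N+:8]=[N-:1]`, which bears N1, N5 and N8, and partner B is `COC(=O)[C:3]#[C:7]C(F)(F)F`, which bears C3 and C7. As drawn, N5-C3 forms and N1-C7 forms, and these close a five-membered ring in the product `COC(=O)c1c(C(F)(F)F)nnn1CC#N`.

The geometry comes before the energies. The optimised saddle point has a single imaginary frequency of 390i cm-1, and it places N5-C3 at 2.19 Å at the transition state. The forecast of 2.35 Å for N5-C3 is 0.16 Å longer than the calculated value. The other contact is found as N1-C7 at 2.13 Å. On this second distance, the forecast of 2.15 Å for N1-C7 is 0.02 Å longer than the calculated value and counts as a hit. For scale, the finished ring has N5-C3 at 1.36 Å at the product end of the path and N1-C7 at 1.35 Å.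

The next question is how the two orbital pairings compare. In the computed frontier orbitals, the gap from the HOMO of partner A to the LUMO of partner B at B3LYP-D3(BJ)/def2-SVP, 5.7 eV, is smaller than the gap from the HOMO of partner B to the LUMO of partner A at B3LYP-D3(BJ)/def2-SVP, 6.8 eV. A word on definitions is needed here: bond orders are Wiberg bond orders in the IAO basis and charges are IAO charges, at B3LYP-D3(BJ)/def2-SVP. By that measure, partner A has given up 0.07 e of charge at the transition state.

Then the height of the barrier. As to conventions, what follows is electronic energy at ωB97M-V/def2-TZVP on geometries from B3LYP-D3(BJ)/def2-SVP in the gas phase wherever nothing else is named, with each barrier counted from the separated molecules. What bending the two molecules costs can be split up at the level of the geometry: the 19.7 kcal/mol of electronic energy to distort partner A, the 8.4 kcal/mol of electronic energy to distort partner B and the electronic interaction energy of -20.1 kcal/mol between them add up to the barrier of 8.0 kcal/mol in electronic energy above the separated molecules at B3LYP-D3(BJ)/def2-SVP in the gas phase. The refined energy amounts to a 13.9 kcal/mol barrier in electronic energy above the separated molecules at ωB97M-V/def2-TZVP//B3LYP-D3(BJ)/def2-SVP in the gas phase. The blind forecast of 17.0 kcal/mol for the barrier in electronic energy above the separated molecules at ωB97M-V/def2-TZVP//B3LYP-D3(BJ)/def2-SVP in the gas phase lies 3.1 kcal/mol over the calculated value. The ring closure ends with a reaction energy of -82.0 kcal/mol in electronic energy between the separate, relaxed molecules of the two sides at ωB97M-V/def2-TZVP//B3LYP-D3(BJ)/def2-SVP in the gas phase.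

What remains is the place of the saddle point on the path. The bond orders say that N5-C3 has covered 21% of the way to its product bond order at the transition state and that N1-C7 has covered 23% of the way to its product bond order. Within the partners, the calculation leaves N8-N1 with a bond order of 2.14 and C3-C7 with a bond order of 2.44. Regarding the position, the blind forecast that the transition state would be early holds: the transition state is early.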